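Which bonds have to be made and broken in `C/[N+:1]([CH2-:9])=[CH:6]/[C:8](C)=O.CS[C:7]#[CH:3]>>CS[C:7]1=[CH:3][C@@H:6]([C:8](C)=O)[N:1](C)[CH2:9]1`?

Two bonds have to be made, C6-C3 and C9-C7. As drawn, from left to right, this step is a 1,3-dipolar cycloaddition of an azomethine ylide to an alkyne. The ylide, `[CH2-:9]/[N+:1](C)=[CH:6]\[C:8](C)=O`, is a neutral molecule with two formal charges: positive on N1 and negative on the methylene carbon C9. N1 carries a methyl group and is drawn with a double bond to C6, and an acetyl group sits on C6. The alkyne, `[CH:3]#[C:7]SC`, is a terminal one: a methylthio group sits on C7 and a hydrogen on C3.

The new bond C6-C3 joins the acetyl-bearing carbon of the ylide to the hydrogen-bearing end of the alkyne. The new bond C9-C7 joins the methylene carbon to the sulfur-bearing end. Nothing has to be broken outright, and every atom of both molecules stands in the one product, `CS[C:7]1=[CH:3][C@@H:6]([C:8](C)=O)[N:1](C)[CH2:9]1`. That product is a five-membered ring with one nitrogen and one carbon-carbon double bond. The triple bond C3-C7 of the alkyne is a double bond on the product side, and the carbon-nitrogen double bond of the ylide is a single bond there. Both formal charges are gone. C6 is a stereocentre in the product as drawn.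

The class is one in which two molecules become one; each reaction energy is the difference between the separate, relaxed molecules of the two sides: what the product side has, less what the reactant side has; energies, geometries and harmonic frequencies alike come from B3LYP-D3(BJ)/def2-SVP, gas phase; 298.15 K, every species an ideal gas at 1 atm. This step has an electronic reaction energy of -71.3 kcal/mol; in free energy it stands at -53.9 kcal/mol: a correction of +17.4 kcal/mol. By itself the entropy term is +14.3 kcal/mol: of two molecules' translation and rotation only one molecule's is left in the product; the rest of the correction, +3.1 kcal/mol, is zero-point energy and thermal enthalpy. Across all classes, over 22,021 computed steps in which two molecules become one (none larger than 28 non-hydrogen atoms), +18.1 kcal/mol is the median correction, and from +16.1 kcal/mol to +19.7 kcal/mol lie four in five; where no class is known, add 18.1 kcal/mol to the electronic reaction energy and keep a margin of 2.0 kcal/mol. That margin comes from the classes counted, most of them cycloadditions, and does not hold for every class: many steps that join two molecules add only about 15 kcal/mol. Within the class, over 482 counted steps, the correction has its median at +17.9 kcal/mol; +16.3 kcal/mol to +19.5 kcal/mol holds four of five; the step told here stands inside that range. The class's rule gives a further step's reaction energy in free energy as its electronic reaction energy plus 17.9 kcal/mol, give or take 1.6 kcal/mol (how far that range reaches from its median); the margins told here describe the correction's spread, not the reaction energy's accuracy. For this step the coarser estimate is -53.2 kcal/mol, the computed value -53.9 kcal/mol: 0.7 kcal/mol away, inside the coarser rule's margin of 2.0 kcal/mol. With the class's median instead, -71.3 kcal/mol plus 17.9 kcal/mol makes -53.4 kcal/mol, 0.5 kcal/mol away from the computed -53.9 kcal/mol, inside the class's margin of 1.6 kcal/mol; of the two the class's rule lands nearer.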